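The forecaster reasoned that the azide end of one molecule should add across the carbon-carbon double bond of the other in a single transition state. As drawn, from left to right, this step is a 1,3-dipolar cycloaddition of an azide to an alkene. Partner A is `N#CC[N:6]=[N+:8]=[N-:3]`, which bears N3, N6 and N8, and partner B is `CC(=O)O[CH:7]=[C:4](C)C`, which bears C4 and C7.

Reading the drawing: N6 carries the cyanomethyl group, N8 stands in the middle of the azide, and N3 is the bare terminal nitrogen. C7 carries the acetoxy group and one hydrogen, and C4 carries two methyl groups. N6-C4 and N3-C7 are the two bonds that form. C4-C7 and N6-N8 each drop to a single bond. The product is a five-membered ring.

The forecaster reasoned that the acetoxy group would make the alkene electron-rich. It reasoned that the filled orbital of the alkene should then lean on C4 and meet the empty azide orbital at N6, mistakenly treating N6 as the electrophilic end, which in an azide is the terminal nitrogen, N3. So, on that premise, the orbitals alone should point toward N6-C4. The forecaster judged that contact the encumbered one, with two methyl groups on C4 facing the substituted N6. It thought that N3 should reach C7 with nothing in the way. The forecaster expected N3-C7 to be the shorter, more developed contact at the transition state, and it expected N6-C4 to be noticeably longer.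

For the height of the barrier, the forecaster reasoned that a quaternary centre built at C4 against a substituted nitrogen should cost extra. It also expected a heavy price in entropy for bringing two molecules together. The forecaster judged that the bond lengths would lie between those of the separated reactants and the product, and it expected a transition state in the centre of the path.

Now to the calculation. The path runs in one stage.

The optimised structure has N3-C7 at 2.12 Å at the transition state. The forecast of 2.10 Å for N3-C7 came out 0.02 Å too short, which counts as a hit. On the other side of the forming ring, the calculation places N6-C4 at 2.22 Å. The forecast of 2.40 Å for N6-C4 came out 0.18 Å too long. N6-C4 at the transition state, 2.22 Å, is longer than N3-C7, 2.12 Å. For scale, the finished ring has N6-C4 at 1.48 Å at the product end of the path and N3-C7 at 1.47 Å.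

Next the bonding itself: by bond order is meant the Wiberg bond order in the IAO basis, by charge the IAO charge, at B3LYP-D3(BJ)/def2-SVP. The new links carry a bond order of 0.28 for N6-C4 at the transition state and a bond order of 0.36 for N3-C7. Within the two partners, the existing links stand at a bond order of 1.38 for N6-N8, a bond order of 1.45 for C4-C7 and a bond order of 2.09 for N8-N3. N6-C4 stands at 30% of its change in bond order, and N3-C7 stands at 36% of its change in bond order. The two forming bonds have made 33% of their change in bond order on average. The blind forecast that the transition state would be central does not hold: the transition state is early.

On the frontier orbitals of the two partners, the gap from the HOMO of partner A to the LUMO of partner B at B3LYP-D3(BJ)/def2-SVP, 7.7 eV, is larger than the gap from the HOMO of partner B to the LUMO of partner A at B3LYP-D3(BJ)/def2-SVP, 4.8 eV. Charge moves between them as well: partner B has given up 0.14 e of charge at the transition state, and partner A has taken up 0.14 e of charge at the transition state.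

Then the cost of reaching this geometry. For everything below, energies are given in free energy (low modes after Grimme, 1 atm) at PBE0-D3(BJ)/def2-TZVP//B3LYP-D3(BJ)/def2-SVP in the gas phase, unless something else is named, and a barrier is counted from the separated molecules. The electronic distortion energy of partner B at B3LYP-D3(BJ)/def2-SVP in the gas phase, 9.7 kcal/mol, is smaller than that of partner A, 23.2 kcal/mol. The 23.2 kcal/mol of electronic energy to distort partner A, the 9.7 kcal/mol of electronic energy to distort partner B and the electronic interaction energy of -19.2 kcal/mol between them add up to the barrier of 13.7 kcal/mol in electronic energy above the separated molecules at B3LYP-D3(BJ)/def2-SVP in the gas phase. Overall the step has a reaction energy in free energy (low modes after Grimme, 1 atm) between the separate, relaxed molecules of the two sides at PBE0-D3(BJ)/def2-TZVP//B3LYP-D3(BJ)/def2-SVP in the gas phase that comes to -12.1 kcal/mol. For the climb itself, the calculation arrives at a barrier in free energy (low modes after Grimme, 1 atm) above the separated molecules at PBE0-D3(BJ)/def2-TZVP//B3LYP-D3(BJ)/def2-SVP in the gas phase that comes to 32.7 kcal/mol. The blind forecast of 31.0 kcal/mol for the barrier in free energy (low modes after Grimme, 1 atm) above the separated molecules at PBE0-D3(BJ)/def2-TZVP//B3LYP-D3(BJ)/def2-SVP in the gas phase came out 1.7 kcal/mol too low, which counts as a hit.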